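What is the barrier of the step `Cl[C:2]([CH:8]=[CH2:7])=[CH2:9].c1cncc(C[CH:4]=[O:5])c1>>Cl[C:2]1=[CH:8][CH2:7][C@@H:4](Cc2cccnc2)[O:5][CH2:9]1`, and how does its number depend on the way it is quoted?

The chlorine sits on C2, which is bonded to the methylene end C9 and to C8, and C8 in turn carries the other methylene end, C7. On the other partner, the aldehyde carbon C4 bears a hydrogen, the carbonyl oxygen O5 and a methylene group that leads to the pyridine ring.

The step drawn here, read from left to right, is a hetero-Diels-Alder reaction of a diene with a heterodienophile.

Two bonds form, C7-C4 and C9-O5. C4-O5 drops to a single bond, C7-C8 drops to a single bond, C2-C9 drops to a single bond, and C8-C2 rises to a double bond. The transition state is exo, and its reacting atoms form a ring of six atoms.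

From the structures one would expect the aldehyde to be unactivated, with no strong electron-withdrawing group and no acid or catalyst at its oxygen. The forecaster reasoned that the strong carbonyl pi bond should resist the attack. It reasoned that repulsion from the oxygen lone pairs should cost energy as well. The forecaster concluded that these costs should decide the barrier. The forecaster reasoned that three pi bonds should give way to two sigma bonds and a new carbon-carbon pi bond. It thought that losing the strong carbonyl pi bond should make the reaction energy less negative than in an all-carbon cycloaddition. The step should still run downhill.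

The setting, unless another is named: electronic energy, ωB97M-V/def2-TZVP//B3LYP-D3(BJ)/def2-SVP, the gas phase, with a barrier measured from the separated molecules.

The calculation finds a barrier that comes to 25.9 kcal/mol in electronic energy above the separated molecules at ωB97M-V/def2-TZVP//B3LYP-D3(BJ)/def2-SVP in the gas phase. As for this climb, the blind forecast of 30.0 kcal/mol for the barrier in electronic energy above the separated molecules at ωB97M-V/def2-TZVP//B3LYP-D3(BJ)/def2-SVP in the gas phase was 4.1 kcal/mol too high.

Zero-point energy is the vibrational energy that a molecule keeps even at absolute zero. Including it gives a barrier that comes to 28.2 kcal/mol in electronic energy with zero-point energy above the separated molecules at ωB97M-V/def2-TZVP//B3LYP-D3(BJ)/def2-SVP in the gas phase. Enthalpy brings a barrier that comes to 27.2 kcal/mol in enthalpy above the separated molecules at ωB97M-V/def2-TZVP//B3LYP-D3(BJ)/def2-SVP in the gas phase. Free energy brings a barrier that comes to 41.8 kcal/mol in free energy (harmonic, 1 atm) above the separated molecules at ωB97M-V/def2-TZVP//B3LYP-D3(BJ)/def2-SVP in the gas phase. The treatment of the low modes leads to a barrier that comes to 42.6 kcal/mol in free energy (low modes after Grimme, 1 atm) above the separated molecules at ωB97M-V/def2-TZVP//B3LYP-D3(BJ)/def2-SVP in the gas phase. The change of standard state gives a barrier that comes to 39.9 kcal/mol in free energy (harmonic, 1 M) above the separated molecules at ωB97M-V/def2-TZVP//B3LYP-D3(BJ)/def2-SVP in the gas phase, and beside it stands a barrier that comes to 40.7 kcal/mol in free energy (low modes after Grimme, 1 M) above the separated molecules at ωB97M-V/def2-TZVP//B3LYP-D3(BJ)/def2-SVP in the gas phase.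

Turning to the method, level after level on the same structures (the saddle point and the minima on both sides, from B3LYP-D3(BJ)/def2-SVP), the barrier in electronic energy above the separated molecules in the gas phase reads 20.2 kcal/mol at B3LYP-D3(BJ)/def2-SVP, 24.5 kcal/mol at M06-2X/6-311+G(d,p), 21.8 kcal/mol at M06-2X/6-31G(d), 18.5 kcal/mol at PBE0-D3(BJ)/def2-SVP and 25.9 kcal/mol at ωB97M-V/def2-TZVP. Measured from the geometry's own level, going from B3LYP-D3(BJ)/def2-SVP to M06-2X/6-311+G(d,p)//B3LYP-D3(BJ)/def2-SVP, in electronic energy in the gas phase, raises the barrier, counted from the separated molecules, by 4.3 kcal/mol. In the same way, going from B3LYP-D3(BJ)/def2-SVP to M06-2X/6-31G(d)//B3LYP-D3(BJ)/def2-SVP, in electronic energy in the gas phase, raises the barrier, counted from the separated molecules, by 1.6 kcal/mol. Likewise, going from B3LYP-D3(BJ)/def2-SVP to PBE0-D3(BJ)/def2-SVP//B3LYP-D3(BJ)/def2-SVP, in electronic energy in the gas phase, lowers the barrier, counted from the separated molecules, by 1.7 kcal/mol.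

Continuum media enter last. For the first solvent, the barrier, counted from the separated molecules, rises by 2.3 kcal/mol on the way from the gas phase into a conductor-like polarizable continuum model of acetonitrile, at B3LYP-D3(BJ)/def2-SVP, in electronic energy, and the barrier, counted from the separated molecules, rises by 1.7 kcal/mol on the way from the gas phase into the SMD (solvation model based on density) continuum model of acetonitrile, at B3LYP-D3(BJ)/def2-SVP, in electronic energy. For the second, the barrier, counted from the separated molecules, rises by 1.2 kcal/mol on the way from the gas phase into a conductor-like polarizable continuum model of toluene, at B3LYP-D3(BJ)/def2-SVP, in electronic energy, and the barrier, counted from the separated molecules, moves by 1.0 kcal/mol on the way from the gas phase into the SMD (solvation model based on density) continuum model of toluene, at B3LYP-D3(BJ)/def2-SVP, in electronic energy: the two values count as about the same.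

The path ends with a reaction energy of -25.8 kcal/mol in electronic energy between the minima at the two ends of the path at B3LYP-D3(BJ)/def2-SVP in the gas phase. It also shows a reaction energy of -27.2 kcal/mol in electronic energy between the minima at the two ends of the path at ωB97M-V/def2-TZVP//B3LYP-D3(BJ)/def2-SVP in the gas phase. The separate molecules give a reaction energy of -29.6 kcal/mol in electronic energy between the separate, relaxed molecules of the two sides at ωB97M-V/def2-TZVP//B3LYP-D3(BJ)/def2-SVP in the gas phase. The blind forecast of -20.0 kcal/mol for the reaction energy in electronic energy between the separate, relaxed molecules of the two sides at ωB97M-V/def2-TZVP//B3LYP-D3(BJ)/def2-SVP in the gas phase was 9.6 kcal/mol too high.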